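A: In `C[C:9](/[CH:4]=[CH:5]/c1ccoc1)=[N+:1]=[N-:7]>>C[C:9]1=[CH:4][C@@H:5](c2ccoc2)[N:7]=[N:1]1` the one bond to make is C5-N7, and none has to break. C4-C9 rises to a double bond, C5-C4 drops to a single bond, and C9-N1 drops to a single bond. N7 ends the diazo group and C5 carries the furan ring, so a ring closes between the two ends of the chain.

A: As drawn, from left to right, this step is a 1,5-electrocyclisation of a vinyldiazo compound to a 3H-pyrazole.

B: How high is the climb to the saddle point? And when someone quotes the barrier of this step, which number is meant? How far does it move with the kind of energy, with the level, with the medium?

A: We need a convention to start from. The level is ωB97M-V/def2-TZVP//B3LYP-D3(BJ)/def2-SVP in the gas phase, the energies are given in electronic energy and a barrier is counted from the minimum at the reactant end of the path, unless something else is named. On that footing the calculation gives a 23.2 kcal/mol barrier above the minimum at the reactant end of the path, in electronic energy at ωB97M-V/def2-TZVP//B3LYP-D3(BJ)/def2-SVP in the gas phase.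

B: That is the bare electronic energy. What does zero-point energy make of it?

A: The step then carries a 22.3 kcal/mol barrier above the minimum at the reactant end of the path, in electronic energy with zero-point energy at ωB97M-V/def2-TZVP//B3LYP-D3(BJ)/def2-SVP in the gas phase.

B: And enthalpy?

A: Here the step has a 21.6 kcal/mol barrier above the minimum at the reactant end of the path, in enthalpy at ωB97M-V/def2-TZVP//B3LYP-D3(BJ)/def2-SVP in the gas phase.

B: What comes next?

A: With the harmonic treatment the step has a 23.6 kcal/mol barrier above the minimum at the reactant end of the path, in free energy (harmonic, 1 atm) at ωB97M-V/def2-TZVP//B3LYP-D3(BJ)/def2-SVP in the gas phase. For the other standard state the figure is a 23.6 kcal/mol barrier above the minimum at the reactant end of the path, in free energy (harmonic, 1 M) at ωB97M-V/def2-TZVP//B3LYP-D3(BJ)/def2-SVP in the gas phase.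

B: What about the low modes?

A: In the treatment after Grimme, each vibration's entropy lies between that of a harmonic oscillator and that of a free rotor, the softer vibrations sitting closer to the rotor, and zero-point energy and enthalpy stay harmonic. With the low modes handled this way, the step has a 23.2 kcal/mol barrier above the minimum at the reactant end of the path, in free energy (low modes after Grimme, 1 atm) at ωB97M-V/def2-TZVP//B3LYP-D3(BJ)/def2-SVP in the gas phase. The same treatment at the other standard state has a 23.2 kcal/mol barrier above the minimum at the reactant end of the path, in free energy (low modes after Grimme, 1 M) at ωB97M-V/def2-TZVP//B3LYP-D3(BJ)/def2-SVP in the gas phase.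

B: Now keep the geometries and change the level. What comes out?

A: Level after level on the same structures (the saddle point and the minima on both sides, from B3LYP-D3(BJ)/def2-SVP), the barrier in electronic energy above the minimum at the reactant end of the path in the gas phase reads 22.8 kcal/mol at B3LYP-D3(BJ)/def2-SVP, 26.5 kcal/mol at M06-2X/def2-TZVP, 22.3 kcal/mol at PBE0-D3(BJ)/def2-TZVP, 24.9 kcal/mol at ωB97X-D/def2-TZVP and 23.2 kcal/mol at ωB97M-V/def2-TZVP.

B: And each one against the level of the geometry?

A: Set against B3LYP-D3(BJ)/def2-SVP, M06-2X/def2-TZVP//B3LYP-D3(BJ)/def2-SVP raises the barrier, counted from the minimum at the reactant end of the path, by 3.7 kcal/mol; both barriers are in electronic energy in the gas phase.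

B: The other two?

A: Set against B3LYP-D3(BJ)/def2-SVP, PBE0-D3(BJ)/def2-TZVP//B3LYP-D3(BJ)/def2-SVP moves the barrier, counted from the minimum at the reactant end of the path, by 0.5 kcal/mol: the two values count as about the same; both barriers are in electronic energy in the gas phase. Then, set against B3LYP-D3(BJ)/def2-SVP, ωB97X-D/def2-TZVP//B3LYP-D3(BJ)/def2-SVP raises the barrier, counted from the minimum at the reactant end of the path, by 2.1 kcal/mol; both barriers are in electronic energy in the gas phase.

B: Last, the continuum models. What happens with the polar solvent of the pair?

A: The barrier, counted from the minimum at the reactant end of the path, moves by 0.4 kcal/mol on the way from the gas phase into a conductor-like polarizable continuum model of acetonitrile, at B3LYP-D3(BJ)/def2-SVP, in electronic energy: the two values count as about the same. With the second model of that solvent, the barrier, counted from the minimum at the reactant end of the path, moves by 0.7 kcal/mol on the way from the gas phase into the SMD (solvation model based on density) continuum model of acetonitrile, at B3LYP-D3(BJ)/def2-SVP, in electronic energy: the two values count as about the same.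

B: And the other solvent?

A: The barrier, counted from the minimum at the reactant end of the path, moves by 0.2 kcal/mol on the way from the gas phase into a conductor-like polarizable continuum model of toluene, at B3LYP-D3(BJ)/def2-SVP, in electronic energy: the two values count as about the same. In its second model, the barrier, counted from the minimum at the reactant end of the path, moves by 0.3 kcal/mol on the way from the gas phase into the SMD (solvation model based on density) continuum model of toluene, at B3LYP-D3(BJ)/def2-SVP, in electronic energy: the two values count as about the same.

B: Where does the step lead?

A: The step shows a reaction energy of -12.8 kcal/mol between the minima at the two ends of the path, in electronic energy at ωB97M-V/def2-TZVP//B3LYP-D3(BJ)/def2-SVP in the gas phase. It has a reaction energy of -2.5 kcal/mol between the minima at the two ends of the path, in electronic energy at B3LYP-D3(BJ)/def2-SVP in the gas phase.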